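How high is the barrier of the step `COC(=O)[CH-:8][S@@+:2](C)[CH2:5]/[CH:6]=[CH:1]/C1CC1>>COC(=O)[C@@H:8]([S:2]C)[C@@H:1](C1CC1)[CH:6]=[CH2:5]`, and what does its transition state look like?

The forecaster could see the structures, the bonds that change, the level, the medium and the question; it could see no number of the calculation. In the reactant, C8 bears the ester group and a formal negative charge. It is bonded to S2, which bears a formal positive charge, a methyl group and the chain of C5, C6 and C1. C6 and C1 share the double bond, and C1 carries the cyclopropyl ring. In the product, C1-C8 forms, C5-S2 breaks, C6-C5 rises to a double bond and C1-C6 drops to a single bond. S2 stays on C8 with its methyl group, and C5 becomes the methylene end of a vinyl group on C1. The formal charges of the reactant are absent from the product.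

The step drawn here, read from left to right, is a [2,3]-sigmatropic rearrangement of an allylic sulfonium or ammonium ylide.

The forecaster reasoned that the ester group would make C8 less electron rich and slow the reaction. It reasoned that ylides of this type should still rearrange readily. The forecaster argued that a charge-separated reactant would collapse to a neutral molecule, and that a strong carbon-carbon bond would replace a weak carbon-sulfur bond. It concluded that such a strongly downhill step should have an early transition state resembling the reactant. The forecaster expected C1-C8 to be still long there and C5-S2 to be only moderately stretched.

For the energies, unless something else is named, barriers are counted from the minimum at the reactant end of the path and given in electronic energy, in the gas phase, at ωB97M-V/def2-TZVP//B3LYP-D3(BJ)/def2-SVP. One set of structures, the saddle point and the minima on both sides as optimised at B3LYP-D3(BJ)/def2-SVP, gives a barrier in electronic energy above the minimum at the reactant end of the path in the gas phase of 8.3 kcal/mol at B3LYP-D3(BJ)/def2-SVP, 9.5 kcal/mol at B3LYP/6-31G(d), 11.8 kcal/mol at PBE0-D3(BJ)/def2-SVP, 15.0 kcal/mol at ωB97X-D/6-311+G(d,p) and 18.5 kcal/mol at ωB97M-V/def2-TZVP. The blind forecast of 14.0 kcal/mol for the barrier in electronic energy above the minimum at the reactant end of the path at ωB97M-V/def2-TZVP//B3LYP-D3(BJ)/def2-SVP in the gas phase proved 4.5 kcal/mol too low. The whole step comes with a reaction energy of -32.0 kcal/mol in electronic energy between the minima at the two ends of the path at ωB97M-V/def2-TZVP//B3LYP-D3(BJ)/def2-SVP in the gas phase.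

The geometry of the saddle point comes next. It has a single imaginary frequency of 205i cm-1. C1-C8 makes up 69% of the stretching of the two forming and breaking bonds in the imaginary mode, and C5-S2 makes up 31% of the stretching of the two forming and breaking bonds in the imaginary mode. The new bond ends with C1-C8 at 1.54 Å at the product end of the path, and the saddle point has C1-C8 at 2.52 Å at the transition state. The forecast of 2.35 Å for C1-C8 proved 0.17 Å too short. The breaking bond starts from C5-S2 at 1.93 Å at the reactant end of the path, and the saddle point has C5-S2 at 2.55 Å at the transition state. The forecast of 2.40 Å for C5-S2 proved 0.15 Å too short, which counts as a hit.

How far have the bonds come? The charges are IAO charges and the bond orders are of Wiberg's kind, in the IAO basis, at B3LYP-D3(BJ)/def2-SVP. The optimised structure has a C1-C8 bond order of 0.27 at the transition state and a C5-S2 bond order of 0.28. Along the allyl chain it shows a C6-C5 bond order of 1.51 and a C1-C6 bond order of 1.44. The charges of the two ylide atoms belong here as well. The calculation has S2 with a charge of 0.70 e at the reactant end of the path and S2 with a charge of 0.38 e at the transition state. Beside them stand C8 with a charge of -0.60 e at the reactant end of the path and C8 with a charge of -0.44 e at the transition state. The path runs in one stage, and at the transition state, C1-C8 is less advanced than C5-S2. C1-C8 has covered 27% of the way to its product bond order at the transition state, and C5-S2 has covered 65% of the way to its product bond order. On average the two forming and breaking bonds stand at 46% of their change in bond order. The blind forecast that the transition state would be early does not hold: this is a central transition state.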